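What could the forecaster see? It saw the structures, the bonds that change, the level and the medium. It saw no number of the calculation. I look at what it looked at.

The reaction as drawn is `[N:9]1=[C:3]([O:6][CH2:4][CH3:2])[CH2:1]1>>[N:9]#[C:3][CH2:1][CH3:2].[O:6]=[CH2:4]`.

I read the reactant. There is a three-membered ring of C1, C3 and N9. C3 carries O6, and O6 carries an ethyl group, with C4 as its methylene carbon and C2 as its methyl carbon. I read the changes. C1-N9 breaks, so the ring opens. C3-O6 breaks. C4-C2 breaks. C1-C2 forms, so the methyl carbon ends up on the ring carbon C1. That makes three bonds that break and one that forms. C4-O6 rises to a double bond, and C3-N9 rises to a triple bond. The two products are a cyano compound and a small molecule built from C4 and O6.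

Now the forecaster's reasoning. The forecaster reasoned that these groups would not cooperate. It reasoned that C4 would not be set up to eject a methyl group. The forecaster argued that three single bonds would have to be on the way to rupture before the new C1-C2 bond gave anything back. The forecaster concluded that the barrier would have to pay for all of this. The forecaster expected a late transition state. C1-N9 should be stretched past its normal length, the forecaster expected. C4-C2 should be even further along its cleavage, since that bond would have to be largely gone before the new contact could form.

I turn to the calculation. The saddle point has a single imaginary frequency of 814i cm-1.

I begin with C1-N9. The optimised ring has a C1-N9 distance of 1.56 Å at the reactant end of the path. The saddle point has a C1-N9 distance of 2.35 Å at the transition state. The forecast of 2.05 Å for C1-N9 came out 0.30 Å too short.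

Next I take C4-C2. The ethyl group has a C4-C2 distance of 1.52 Å at the reactant end of the path. The saddle point has a C4-C2 distance of 1.83 Å at the transition state. The forecast of 2.25 Å for C4-C2 came out 0.42 Å too long.

Two bonds remain. For C3-O6, the optimised ring has a C3-O6 distance of 1.32 Å at the reactant end of the path, and the saddle point has a C3-O6 distance of 1.53 Å at the transition state. For the new bond, the saddle point has a C1-C2 distance of 1.87 Å, and the other end has a C1-C2 distance of 1.54 Å at the product end of the path. C1-C2 at the transition state, 1.87 Å, is longer than C4-C2, 1.83 Å.

Lengths alone leave me short, so I want bond orders. The bond orders are of Wiberg's kind, in the IAO basis and the charges are IAO charges. The saddle point has C1-N9 with a bond order of 0.25 at the transition state, C4-C2 with a bond order of 0.63 and C3-O6 with a bond order of 0.69. On the receiving side stand C1-C2 with a bond order of 0.57, C4-O6 with a bond order of 1.20 and C3-N9 with a bond order of 2.24.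

How far has each bond come? C1-N9 has covered 75% of the way to its product bond order. C1-C2 has covered 56% of the way to its product bond order. C4-C2 has covered 39% of the way to its product bond order, and C3-O6 has covered 38% of the way to its product bond order. Along the path C1-N9 changes before C4-C2. The four forming and breaking bonds have made 52% of their change in bond order on average at the transition state.

I check the motion across the saddle. C4-C2 makes up 37% of the stretching of the four forming and breaking bonds in the imaginary mode, and C1-C2 makes up 35% of the stretching of the four forming and breaking bonds in the imaginary mode. The path runs in one stage. As for where the saddle point sits, the blind forecast that the transition state would be late does not hold: the transition state is central.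

Now the energies. Unless something else is named, an energy here is an electronic energy at B3LYP-D3(BJ)/def2-SVP in the gas phase, and a barrier is counted from the minimum at the reactant end of the path. Across the whole step I get a reaction energy in electronic energy between the minima at the two ends of the path at B3LYP-D3(BJ)/def2-SVP in the gas phase that comes to -25.9 kcal/mol.

The climb remains. One check on it is a barrier of 89.1 kcal/mol in electronic energy above the minimum at the reactant end of the path at M06-2X/def2-TZVP//B3LYP-D3(BJ)/def2-SVP in the gas phase. A second check is a barrier of 87.3 kcal/mol in electronic energy above the minimum at the reactant end of the path at ωB97M-V/def2-TZVP//B3LYP-D3(BJ)/def2-SVP in the gas phase. The figure I commit to is a barrier of 82.5 kcal/mol in electronic energy above the minimum at the reactant end of the path at B3LYP-D3(BJ)/def2-SVP in the gas phase. The blind forecast of 82.0 kcal/mol for the barrier in electronic energy above the minimum at the reactant end of the path at B3LYP-D3(BJ)/def2-SVP in the gas phase came out 0.5 kcal/mol too low, which counts as a hit.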